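Which groups sit on the reacting atoms as drawn in `CCC(=O)c1cc[n:4]cc1.C[C:7]1(C(F)(F)F)[O:8][O:1]1>>CCC(=O)c1cc[n+:4]([O-:8])cc1.C[C:7](C(F)(F)F)=[O:1]`?

As drawn, from left to right, this step is an oxidation of a pyridine at nitrogen to its N-oxide by a dioxirane.

The pyridine is a six-membered ring with one nitrogen, and one of its ring carbons bears a propanoyl group, an ethyl chain on a carbonyl carbon. N4 is that nitrogen. It bears no substituent, its two ring neighbours each bear a hydrogen, and the ring carbon with the propanoyl group stands para to it.

And the partner on the same side? The dioxirane is a three-membered ring of one carbon and two oxygens. C7 is its carbon and bears a methyl group and a trifluoromethyl group. O8 and O1 are its oxygens, bonded to each other and each to C7, with no further substituent.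

What stands on the other side of the arrow? Again there are two molecules. One is the pyridine ring with O8 attached at N4, a formal positive charge on N4 and a formal negative charge on O8. The other is a ketone, in which C7 bears the methyl group, the trifluoromethyl group and O1 as its carbonyl oxygen.

Which bonds are new, and which are gone? N4-O8 forms, the new bond between the ring nitrogen and the oxygen taken from the dioxirane. O8-O1 breaks, and O8-C7 breaks too, as O8 passes to N4 and leaves both its former partners. O1-C7 rises to a double bond.

Each reaction energy is taken between the separate, relaxed molecules of the two sides; all energies are electronic energies in the gas phase; both levels are run on one set of geometries, from B3LYP-D3(BJ)/def2-SVP. For this step the calculation gives a reaction energy of -36.5 kcal/mol at B3LYP/def2-SVP and of -36.7 kcal/mol at B3LYP-D3(BJ)/def2-SVP, a shift of -0.2 kcal/mol. Over 36 counted steps of this class, the median shift is -0.7 kcal/mol, with eight of ten between -1.3 kcal/mol and -0.3 kcal/mol; this step, one of those counted, lies over that span. For a further step of this class, the estimate of the reaction energy at B3LYP-D3(BJ)/def2-SVP is the value at B3LYP/def2-SVP less 0.7 kcal/mol, give or take 0.6 kcal/mol (how far that span reaches from its median); such a margin covers the move from one level to the other and says nothing of the error left at the second; a margin of more than half the median (0.6 kcal/mol on 0.7 kcal/mol) leaves the sign of the shift settled in eight cases of ten and its size open between -1.3 kcal/mol and -0.3 kcal/mol: what carries over is which way, not how far. For this step the rule yields -36.5 kcal/mol less 0.7 kcal/mol, that is -37.2 kcal/mol; the value computed at B3LYP-D3(BJ)/def2-SVP is -36.7 kcal/mol, a gap of 0.5 kcal/mol, inside the margin; the rule aside, only 0.2 kcal/mol separates the value at B3LYP/def2-SVP from the value at B3LYP-D3(BJ)/def2-SVP: the estimate lies further off than that; since the margin is the span's longer side, a step beyond the end nearer the median can still lie inside it. This step's reaction energy is better taken from ωB97M-V/def2-TZVP, which on the same geometries gives -29.5 kcal/mol.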